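Which groups sit on the reacting atoms in `Cc1ccc([S@H+:1][SiH2-:3])cc1>>Cc1ccc([S:1][SiH3:3])cc1`? On the left, S1 bears a benzene ring with a methyl group para to it, along with H1 and Si3. Besides S1, Si3 bears two hydrogens.

The step drawn here, read from left to right, is a shift of a hydrogen from sulfur to silicon in the Lewis adduct of a silylene with a single thiol molecule, the second half of the insertion into the S-H bond, computed in the gas phase.

Where do the formal charges stand in the reactant? S1 carries the positive charge and Si3, its neighbour, the negative one. S1 is drawn with a defined configuration.

Which bonds change? Si3-H1 forms and S1-H1 breaks, and H1 passes from S1 to Si3.

What stands at the reacting atoms in the product? This molecule is neutral and has no formal charges. S1 has two neighbours, a ring carbon and Si3. Si3 has four, S1 and three hydrogens, one of them the former H1.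

A solvent model enters by single points alone, on the geometries optimised in the gas phase; every barrier here is an electronic energy at B3LYP-D3(BJ)/def2-SVP; barriers are heights above the reactant at its lowest located minimum.

This step's barrier is 13.1 kcal/mol in the gas phase and 16.7 kcal/mol in a conductor-like polarizable continuum model of acetonitrile, and the shift is +3.6 kcal/mol.

Among the steps counted for the class, 141 in all, the shift of the barrier has +3.7 kcal/mol as its median and +2.8 kcal/mol to +4.6 kcal/mol as the span of eight in ten; this step is one of the counted; it lies within that span.

Where a further step of this class comes in, the estimate of the barrier in the conductor-like model of acetonitrile is the value in the gas phase plus 3.7 kcal/mol, plus or minus 0.9 kcal/mol, the span's greatest distance from the median; the margin is as wide as the shift scatters in the class and says nothing of a model's accuracy.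

With this step's own numbers the rule reads 13.1 kcal/mol plus 3.7 kcal/mol, or 16.8 kcal/mol, and the calculation in the conductor-like model of acetonitrile has 16.7 kcal/mol, and that leaves 0.1 kcal/mol, inside the margin; had nothing been added, 3.6 kcal/mol would lie between the two.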